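`CC(C)(C)[N:2]=[N+:8]=[N-:6].C1[CH:3]=[CH:4]1`

The forecaster thought at once of a dipolar cycloaddition on seeing an azide next to a small-ring alkene. As drawn, the azide is a chain of three nitrogens, N2, N8 and N6, with a tert-butyl group on N2 and nothing on N6. The alkene is a three-membered ring whose double bond joins C3 and C4. In the product N2-C3 forms and N6-C4 forms, so a five-membered ring with three nitrogens is closed and shares the edge C3-C4 with the three-membered ring. To fix the names, partner A is `CC(C)(C)[N:2]=[N+:8]=[N-:6]`, which bears N2, N6 and N8, and partner B is `[CH:4]1=[CH:3]C1`, which bears C3 and C4.

The forecaster reasoned that both new bonds would be made in a single step. It reasoned that the alkene was symmetric, so any difference between the two ends would have to come from the azide. The bare end, N6, was expected to reach its carbon more readily, and the end with the tert-butyl group was expected to stay further out. The forecaster therefore expected the distance at N6 to be the shorter of the two at the transition state.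

On the height of the climb the forecaster argued from two sides. It thought that the small ring would release energy as its alkene carbons turned tetrahedral, and that this would bring the barrier down against an ordinary alkene. It also thought that an alkyl azide would be a sluggish partner, which should push the barrier back up somewhat. The forecaster judged that the release from the ring would count for more. It added that bringing two molecules into a cyclic arrangement should cost free energy on top. The same release of energy, the forecaster reasoned, should pull the transition state toward the starting side, with both forming bonds still long.

Now to the optimised saddle point, where the reacting atoms form a ring of five atoms. The geometry comes before any energy. On the side of the substituted nitrogen the structure has an N2-C3 distance of 2.23 Å at the transition state, which ends as an N2-C3 distance of 1.44 Å at the product end of the path. For this bond, the blind forecast of 2.35 Å for N2-C3 at the transition state is 0.12 Å longer than the calculated value and counts as a hit. At the bare nitrogen the calculation finds an N6-C4 distance of 2.23 Å. The forecast of 2.15 Å for N6-C4 is 0.08 Å shorter than the calculated value and counts as a hit. Set side by side, N2-C3 at the transition state, 2.23 Å, and N6-C4, 2.23 Å, are about the same.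

Distances are one way to ask how far a bond has come; bond orders are another. A word on definitions is needed here: bond orders are Wiberg bond orders in the IAO basis and charges are IAO charges, at B3LYP-D3(BJ)/def2-SVP. By that count, the bond order of N2-C3 at the transition state, 0.27, and that of N6-C4, 0.28, are about the same. The bonds that give way can be read in the same manner: the azide shows N2-N8 with a bond order of 1.47 at the transition state and N8-N6 with a bond order of 2.13, and the alkene shows C3-C4 with a bond order of 1.61. As a share of the whole journey, the two forming bonds have made 26% of their change in bond order on average. The computed measure of evenness is a synchronicity of 1.00 at the transition state, and along the path the bonds change in one stage. Where does that put the saddle point on the way from reactants to product? The blind forecast that the transition state would be early holds: the saddle point is early.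

A practical reader will also ask whether electrons pass from one molecule to the other on the way up. The orbital energies come in here: the gap from the HOMO of partner A to the LUMO of partner B at B3LYP-D3(BJ)/def2-SVP, 7.0 eV, is larger than the gap from the HOMO of partner B to the LUMO of partner A at B3LYP-D3(BJ)/def2-SVP, 6.3 eV. At the saddle point itself the fragments carry a net charge of 0.01 e on partner A at the transition state and a net charge of -0.01 e on partner B at the transition state. A change of surroundings was tried as well: going from the gas phase to the SMD (solvation model based on density) continuum model of acetonitrile at B3LYP-D3(BJ)/def2-SVP, in electronic energy, moves the barrier, counted from the separated molecules, by 0.1 kcal/mol, which counts as about the same.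

That leaves the energies, and they need their convention stated once: what follows is free energy (harmonic, 1 M) at ωB97M-V/def2-TZVP on geometries from B3LYP-D3(BJ)/def2-SVP in the gas phase wherever nothing else is named, with each barrier counted from the complex of the two partners. From complex to product the step comes with a -42.9 kcal/mol reaction energy in free energy (harmonic, 1 M) between the minima at the two ends of the path at ωB97M-V/def2-TZVP//B3LYP-D3(BJ)/def2-SVP in the gas phase. The barrier was evaluated with several methods on the same geometries: with the saddle point and the minima on both sides kept as optimised at B3LYP-D3(BJ)/def2-SVP, the barrier in free energy (harmonic, 1 M) above the complex of the two partners in the gas phase comes to 17.5 kcal/mol at B3LYP-D3(BJ)/def2-SVP, 16.7 kcal/mol at B3LYP-D3(BJ)/6-31G(d), 19.5 kcal/mol at B3LYP-D3(BJ)/def2-TZVP, 22.9 kcal/mol at ωB97X-D/def2-TZVP and 21.2 kcal/mol at ωB97M-V/def2-TZVP. Against the last of these values, the blind forecast of 22.0 kcal/mol for the barrier in free energy (harmonic, 1 M) above the complex of the two partners at ωB97M-V/def2-TZVP//B3LYP-D3(BJ)/def2-SVP in the gas phase lies 0.8 kcal/mol over the calculated value and counts as a hit.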